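What changes when these two molecules meet, and at which atoms?

Begin with the groups on the reacting atoms, as the reaction is drawn: `[CH:3]#[N+:5][CH2-:9].COc1cccc([C:8]#[CH:4])c1>>COc1cccc([C:8]2=[CH:4][CH:3]=[N:5][CH2:9]2)c1`. The step drawn here, read from left to right, is a 1,3-dipolar cycloaddition of a nitrile ylide to an alkyne.

Take the ylide first. Its heavy atoms form a chain of three: C3, N5 and C9. C3 bears one hydrogen and is triply bonded to N5. N5 carries the formal positive charge and is singly bonded to C9. C9 is a methylene carbon with two hydrogens, and it carries the formal negative charge. No substituent sits on any of these three atoms; hydrogen is all they bear.

Now the alkyne. Its two reacting atoms are C4 and C8, joined by a triple bond. C4 bears one hydrogen, which makes this a terminal alkyne. C8 bears no hydrogen and is attached to a benzene ring. That ring also has a methoxy group, meta to the attachment point, so the methoxy group stands on no reacting atom.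

Two bonds form, and each joins one end of the ylide to one carbon of the alkyne. C3-C4 links the hydrogen-bearing end of the triple bond in the ylide to the hydrogen-bearing alkyne carbon. C9-C8 links the methylene carbon to the carbon that bears the benzene ring. C4-C8, triple in the alkyne, is a double bond in the product.

What is new in the product is a neutral five-membered ring made of C8, C4, C3, N5 and C9. C3 and N5 now share a double bond, C4 and C3 each keep their hydrogen, C9 stays a methylene carbon, and C8 keeps the benzene ring.

Both barriers count from the separated molecules, at B3LYP-D3(BJ)/def2-SVP in the gas phase, with geometries and harmonic frequencies of that level; in this class two molecules meet at the saddle point. Vibrations keep half a quantum each even at absolute zero: the zero-point energy; its change on the way to the saddle point goes into the barrier. This reaction's barrier: 6.1 kcal/mol in electronic energy, 7.0 kcal/mol with zero-point energy; the correction is +0.9 kcal/mol. 31 reactions counted for the class: a median correction of +0.7 kcal/mol, four in five between +0.4 kcal/mol and +1.1 kcal/mol. What to try on a further reaction of the class: add 0.7 kcal/mol, allow a margin of 0.4 kcal/mol; at least four cases in five stayed inside that. For this reaction the sum is 6.8 kcal/mol, the computed barrier 7.0 kcal/mol: a gap of 0.2 kcal/mol, inside the margin.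

How often such an estimate holds was counted on some computed cases of the class; for further cases it may hold less often.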